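The forecaster had the structures, the bonds that change, the level, the medium and the question; it saw no number of the calculation. The step as drawn is `c1cccc(c1N)-c1oc(nn1)-c1[c:7]([O-:1])c(ccc1)C.[CH3:3][Br:4]>>c1cc([c:7](c(C)c1)[O:1][CH3:3])-c1nnc(-c2c(cccc2)N)o1.[Br-:4]`. The drawing shows a displacement of halide from an alkyl halide by an aryloxide.

The substrate carries its negative charge on O1, which is bonded to the ring carbon C7. The two ring carbons next to C7 bear a methyl group and a five-membered oxadiazole ring, and the oxadiazole in turn bears an aminophenyl group. The bromomethane supplies C3. Two bonds are drawn as changing: O1-C3 forms and C3-Br4 breaks.

The forecaster reasoned that the anion and the polar bromomethane would attract each other strongly, and that this pull would bring the barrier down. It reasoned that the aromatic ring and the oxadiazole would spread the charge on O1 and make the oxygen a weaker nucleophile. The forecaster thought the ortho methyl group should matter little, since a methyl electrophile would be undemanding. It argued that the large framework should help to hold the charge and offset part of that loss. The forecaster expected a moderately early to central transition state, because bromide should be a very good leaving group. It concluded that C3-Br4 should be clearly stretched, and that O1-C3 should be clearly longer than a finished bond.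

Now for what a chemist wants to know before anything else, the height of the climb. Both geometries and energies come from the neural network potential OrbMol v2. Gas-phase electronic energy is meant, measured from the isolated molecules, except where stated.

For this displacement the calculation returns a barrier that comes to 7.0 kcal/mol. The blind forecast of 2.0 kcal/mol for the barrier lay 5.0 kcal/mol too low. The barrier rests on one starting conformer.

Next comes the bonding at the transition state. The charges and the Wiberg bond orders are those of GFN2-xTB. The optimised structure shows O1-C3 with a bond order of 0.34 at the saddle point and C3-Br4 with a bond order of 0.54, beside C7-O1 with a bond order of 1.29.

Distances are what one can picture most easily, so take the new bond. The product has O1-C3 of length 1.44 Å at the path's end, and the saddle point shows O1-C3 at 2.00 Å at the saddle. The forecast of 2.00 Å for O1-C3 came out right to the printed digit.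

On the side of the bromine, the reactant has C3-Br4 measuring 1.96 Å at the path's reactant end, and the computed saddle point has C3-Br4 measuring 2.40 Å in the transition state. The guess of 2.33 Å for C3-Br4 proved 0.07 Å too short. The potential was fitted to ωB97M-V in def2-TZVPD.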